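`C1CO[B:2]([CH2:3][CH:9]=[CH2:1])O1.N#CC[C:7](CC#N)=[O:5]`

Before any numbers, look at what sits where. Boron, B2, carries the two oxygens of its ring and an allyl chain tied on through the methylene C3; next along that chain comes C9, and the chain stops at the terminal methylene C1, which carries only hydrogens. The partner is a ketone: the carbonyl carbon C7 is double-bonded to O5 and carries two identical arms, each a methylene with a cyano group on it.

The whole step, labels included, is `C1CO[B:2]([CH2:3][CH:9]=[CH2:1])O1.N#CC[C:7](CC#N)=[O:5]>>N#CC[C:7](CC#N)([CH2:1][CH:9]=[CH2:3])[O:5][B:2]1OCCO1`. As drawn, from left to right, this step is an allylboration of a ketone with two like groups, in which the allyl group passes to the carbonyl carbon over a ring of six as boron passes to oxygen, giving a boron alkoxide.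

Comparing the two sides of the drawing, two bonds form, C1-C7 and B2-O5, and one breaks, C3-B2. C9-C3 rises to a double bond, C1-C9 drops to a single bond, and O5-C7 drops to a single bond. So the chain ends up on C7 through C1, the carbon at the far end from boron, and boron ends up on O5 with its ring intact. C7 keeps both cyano arms and now has four single bonds. That much a drawing tells a chemist; the cost of the step and the sequence of its bond changes need the calculation.

Here barriers are counted from the complex of the two partners; unless something else is named they are given in electronic energy, in the gas phase, at B3LYP-D3(BJ)/def2-SVP. Alongside that, the bond orders are of Wiberg's kind, in the IAO basis.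

The bonds to watch are B2-O5, C1-C7 and C3-B2. In the calculation, at 24% of the stretch of the path in which the bonds change the electronic energy at B3LYP-D3(BJ)/def2-SVP in the gas phase is 10.0 kcal/mol above the complex of the two partners, with C1-C7 at 2.72 Å (bond order 0.07), B2-O5 at 1.91 Å (0.32), C3-B2 at 1.61 Å (0.89).

Where does the transition state lie on this path? The transition state lies at 47% of the stretch of the path in which the bonds change. The six atoms C1, C9, C3, B2, O5 and C7 stand in a chair at that saddle point.

How high is the climb to it? The calculation has a 13.5 kcal/mol barrier in electronic energy above the complex of the two partners at B3LYP-D3(BJ)/def2-SVP in the gas phase. Beside that stands a 16.6 kcal/mol barrier in electronic energy above the complex of the two partners at ωB97M-V/def2-TZVP//B3LYP-D3(BJ)/def2-SVP in the gas phase.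

How much of the bond change is done at that saddle point? The three forming and breaking bonds have made 35% of their change in bond order at the transition state, on average: by that measure (under 40% early, over 60% late) it is early; where it lies on the way, in per cent of the stretch, is another measure.

On boron, which of the two bonds has moved further there? At the transition state, C3-B2 is less advanced than B2-O5. And how does B2-O5 stand against C1-C7 at the same point? B2-O5 is further along than C1-C7 at the transition state.

Do the bonds change together or one after the other? Along the path C3-B2 lags behind B2-O5. Bond by bond, B2-O5 is half changed at 43% of the stretch of the path in which the bonds change, C1-C7 is half changed at 59% of that stretch and C3-B2 is half changed at 65% of that stretch. The path has a single stage.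

Turn now to C7 and B2. At 75% of the stretch of the path in which the bonds change the electronic energy at B3LYP-D3(BJ)/def2-SVP in the gas phase is 2.3 kcal/mol below the complex of the two partners, with C1-C7 at 1.75 Å (bond order 0.82), B2-O5 at 1.43 Å (0.94), C3-B2 at 1.98 Å (0.33). At 75% of that stretch the path is not yet at its end: the energy there lies 29.5 kcal/mol above the minimum at the product end of the path. The step as a whole has a reaction energy of -31.8 kcal/mol in electronic energy between the minima at the two ends of the path at B3LYP-D3(BJ)/def2-SVP in the gas phase.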